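`C[N+:6](=[CH2:9])[N-:2]C(=O)C(F)(F)F.C/[CH:4]=[CH:3]\[N+](=O)[O-]`

How far does one group on C3 reach, into the barrier and into the transition state of this ring closure?

I start from the drawing: `C[N+:6](=[CH2:9])[N-:2]C(=O)C(F)(F)F.C/[CH:4]=[CH:3]\[N+](=O)[O-]>>C[N:6]1[CH2:9][C@@H:4](C)[C@@H:3]([N+](=O)[O-])[N:2]1C(=O)C(F)(F)F`. One molecule, `[CH2:9]=[N+:6](C)[N-:2]C(=O)C(F)(F)F`, is common to both reactions. N6 carries the formal plus charge and a methyl group. N2 carries the formal minus charge and the trifluoroacetyl group. C9 is the methylene end. The other molecule is `C/[CH:4]=[CH:3]\[N+](=O)[O-]` in the nitro member and `C/[CH:4]=[CH:3]\C=O` in the formyl member. C4 carries a methyl group in both.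

Now the bonds. Two bonds form: C9 joins C4, and N2 joins C3. C9-N6 drops to a single bond. C4-C3 drops to a single bond. A ring of five atoms closes.

Where is the change? The nitro group and the formyl group both stand on C3. C3 gains a bond, so the change sits directly on a reacting atom. That leaves me three questions. Does the barrier move? Do the two new bonds keep the same relation to each other? Does the charge on C3 differ?

The barrier comes before anything else, and for that I need the energy convention. Energies are given in electronic energy at ωB97M-V/def2-TZVP//B3LYP-D3(BJ)/def2-SVP in the gas phase and a barrier is counted from the separated molecules, unless something else is named. Now the step itself. From the formyl member to the nitro member the barrier in electronic energy above the separated molecules at ωB97M-V/def2-TZVP//B3LYP-D3(BJ)/def2-SVP in the gas phase goes up by 2.0 kcal/mol, from 11.2 kcal/mol to 13.2 kcal/mol.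

I turn to the transition states, one member at a time. Each is exo, and the formyl member's is also s-cis. The charges are IAO charges and the bond orders are of Wiberg's kind, in the IAO basis, at B3LYP-D3(BJ)/def2-SVP.

The group stands on C3. The bond to ask about next is N2-C3. How far has it come, set against C9-C4? At the transition state of the nitro member, C9-C4 is further along than N2-C3. And with the formyl group? C9-C4 is further along than N2-C3 at the transition state of the formyl member. Where on the path do the two members stand? The transition state is early in both members.

I set the two members side by side now, beginning with the atoms of the common molecule. The two members are about the same in the share of its change in bond order that C9-C4 has made, the share of its change in bond order that N2-C3 has made, the charge on C9 and the charge on N2, all at the transition state.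

That sends me to the alkene carbons. I take the atom with the group. The charge on C3 at the transition state of the nitro member, -0.07 e, is more positive than that at the transition state of the formyl member, -0.15 e. Its neighbour is C4. The nitro member carries a charge of -0.13 e on C4 at the transition state of the nitro member, and the formyl member carries a charge of -0.11 e on C4 at the transition state of the formyl member.

Where does each step end? The reaction energy in electronic energy between the separate, relaxed molecules of the two sides at ωB97M-V/def2-TZVP//B3LYP-D3(BJ)/def2-SVP in the gas phase for the formyl member, -42.9 kcal/mol, is higher than that for the nitro member, -46.9 kcal/mol.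

One check remains. How do the two barriers stand at the level of the geometry? The barrier in electronic energy above the separated molecules at B3LYP-D3(BJ)/def2-SVP in the gas phase for the formyl member, 4.0 kcal/mol, is lower than that for the nitro member, 5.4 kcal/mol.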